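`C[C:10]1=[CH:6][CH:8]=[C:1](C(F)F)[CH2:7][S:9](=O)(=O)[CH2:5]1`

Start with the bonds to be made and broken, C7-S9 and C5-S9 among them, and read them off the drawing in front of you: `C[C:10]1=[CH:6][CH:8]=[C:1](C(F)F)[CH2:7][S:9](=O)(=O)[CH2:5]1>>C[C:10](/[CH:6]=[CH:8]\[C:1](C(F)F)=[CH2:7])=[CH2:5].O=[S:9]=O`. The step drawn here, read from left to right, is a cheletropic loss of sulfur dioxide from a 2,7-dihydrothiepine 1,1-dioxide to a hexa-1,3,5-triene whose middle double bond is cis along the chain. What breaks? C7-S9 and C5-S9 break, the two bonds that hold S9 in the seven-membered ring, and no bond forms between atoms that stand apart in the reactant. Where does S9 end up? You find it in sulfur dioxide, with the two oxygens it already carries in the reactant. What happens in the carbon chain? C7-C1 rises to a double bond, C8-C6 rises to a double bond and C10-C5 rises to a double bond, while C1-C8 drops to a single bond and C6-C10 drops to a single bond. C7 and C5 are methylene carbons bonded to S9 in the reactant, and each becomes a methylene end of the triene. What do you find beside those two carbons? C1, bonded to C7, bears the difluoromethyl group, and C10, bonded to C5, bears the methyl group. The zero of every barrier is the reactant at its lowest located minimum; barriers are told in electronic energy, at B3LYP-D3(BJ)/def2-SVP; the structures are the gas-phase ones throughout, and a solvent model is laid on them in single-point calculations. For this step the calculation gives a barrier of 21.2 kcal/mol in the gas phase and of 21.3 kcal/mol in a conductor-like polarizable continuum model of toluene, and the shift is +0.1 kcal/mol. Across the 137 steps counted in this class, this change of medium moves the barrier by +0.6 kcal/mol in the median; +0.1 kcal/mol to +0.8 kcal/mol covers eight of ten steps; this step, itself counted, lies at the lower edge of that span. As for a further step of this class, the barrier in the gas phase plus 0.6 kcal/mol serves as the estimate of the one in the conductor-like model of toluene; that estimate has a margin of 0.5 kcal/mol, the span's greatest distance from the median; what the margin covers is the shift's spread among the counted steps, not a model's error; more than half of the median shift is margin here (0.5 kcal/mol of 0.6 kcal/mol): the direction carries to a further step, the size much less so. On the present step 21.2 kcal/mol plus 0.6 kcal/mol comes out at 21.8 kcal/mol; the barrier computed in the conductor-like model of toluene is 21.3 kcal/mol; the two lie 0.5 kcal/mol apart, inside the margin; without the 0.6 kcal/mol of the rule the gap is 0.1 kcal/mol, the smaller of the two: here the 0.6 kcal/mol takes the estimate further off. With the geometries unchanged, a better level, ωB97M-V/def2-TZVP, gives this step a gas-phase barrier of 38.5 kcal/mol.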